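As drawn in `C/[N+:8]([CH2-:9])=[CH:5]/C.C[C:7]#[C:3]C1OCCO1>>C[N:8]1[CH2:9][C:7](C)=[C:3](C2OCCO2)[C@@H:5]1C`, N8 carries a methyl group and a formal positive charge, and it stands between C9, a methylene end with a formal negative charge, and C5, which bears a methyl group and one hydrogen. On the other partner, the triple bond C3-C7 has a methyl group on C7 and, on C3, a five-membered ring with two oxygens, attached through the carbon that lies between those oxygens.

The step drawn here, read from left to right, is a 1,3-dipolar cycloaddition of an azomethine ylide to an alkyne.

C5-C3 and C9-C7 form, and with N8 they close a five-membered ring in `C[C:7]1=[C:3](C2OCCO2)[C@H:5](C)[N:8](C)[CH2:9]1`. C5-N8, drawn double, drops to a single bond, and C3-C7, drawn triple, is drawn double in the product. At the saddle point the reacting atoms form a ring of five atoms. That saddle point and the minima on both sides were optimised at B3LYP-D3(BJ)/def2-SVP; every other level in this account is a single point on those structures.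

Two questions stand open. How high is the barrier at each level, and what reaction energy goes with it? How far does each barrier lie from the value at the level of the geometry?

The setting, unless another is named: electronic energy, B3LYP-D3(BJ)/def2-SVP, the gas phase, with a barrier measured from the complex of the two partners. The calculation finds a barrier that comes to 5.8 kcal/mol above the complex of the two partners, in electronic energy at B3LYP-D3(BJ)/def2-SVP in the gas phase. Beside it stands a -76.6 kcal/mol reaction energy between the minima at the two ends of the path, in electronic energy at B3LYP-D3(BJ)/def2-SVP in the gas phase.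

What happens when the basis set alone changes? That change leads to a barrier that comes to 6.9 kcal/mol above the complex of the two partners, in electronic energy at B3LYP-D3(BJ)/def2-TZVP//B3LYP-D3(BJ)/def2-SVP in the gas phase. With it comes a -70.3 kcal/mol reaction energy between the minima at the two ends of the path, in electronic energy at B3LYP-D3(BJ)/def2-TZVP//B3LYP-D3(BJ)/def2-SVP in the gas phase. Going from B3LYP-D3(BJ)/def2-SVP to B3LYP-D3(BJ)/def2-TZVP//B3LYP-D3(BJ)/def2-SVP, in electronic energy in the gas phase, raises the barrier, counted from the complex of the two partners, by 1.1 kcal/mol.

The next level has a different basis set again and carries no dispersion term. Here the calculation arrives at a barrier that comes to 6.8 kcal/mol above the complex of the two partners, in electronic energy at B3LYP/6-31G(d)//B3LYP-D3(BJ)/def2-SVP in the gas phase. Next to that barrier stands a -76.7 kcal/mol reaction energy between the minima at the two ends of the path, in electronic energy at B3LYP/6-31G(d)//B3LYP-D3(BJ)/def2-SVP in the gas phase.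

Three levels with other functionals remain, each taken in turn. What do they give? The first of the three has a barrier that comes to 7.2 kcal/mol above the complex of the two partners, in electronic energy at M06-2X/6-311+G(d,p)//B3LYP-D3(BJ)/def2-SVP in the gas phase. Its companion is a -76.0 kcal/mol reaction energy between the minima at the two ends of the path, in electronic energy at M06-2X/6-311+G(d,p)//B3LYP-D3(BJ)/def2-SVP in the gas phase. Going from B3LYP-D3(BJ)/def2-SVP to M06-2X/6-311+G(d,p)//B3LYP-D3(BJ)/def2-SVP, in electronic energy in the gas phase, raises the barrier, counted from the complex of the two partners, by 1.4 kcal/mol.

The second of the three yields a barrier that comes to 6.9 kcal/mol above the complex of the two partners, in electronic energy at ωB97M-V/def2-TZVP//B3LYP-D3(BJ)/def2-SVP in the gas phase. Alongside it stands a -80.1 kcal/mol reaction energy between the minima at the two ends of the path, in electronic energy at ωB97M-V/def2-TZVP//B3LYP-D3(BJ)/def2-SVP in the gas phase. Going from B3LYP-D3(BJ)/def2-SVP to ωB97M-V/def2-TZVP//B3LYP-D3(BJ)/def2-SVP, in electronic energy in the gas phase, raises the barrier, counted from the complex of the two partners, by 1.1 kcal/mol.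

The third yields a barrier that comes to 8.8 kcal/mol above the complex of the two partners, in electronic energy at ωB97X-D/def2-TZVP//B3LYP-D3(BJ)/def2-SVP in the gas phase. With that barrier comes a -79.2 kcal/mol reaction energy between the minima at the two ends of the path, in electronic energy at ωB97X-D/def2-TZVP//B3LYP-D3(BJ)/def2-SVP in the gas phase. Going from B3LYP-D3(BJ)/def2-SVP to ωB97X-D/def2-TZVP//B3LYP-D3(BJ)/def2-SVP, in electronic energy in the gas phase, raises the barrier, counted from the complex of the two partners, by 3.0 kcal/mol.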